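On the benzene ring of the starting molecule, `c1cc[c:6]([N+:2]#[C-:7])c(C2CC2)c1`, C6 carries the isocyanide group, and the ring carbon right next to C6 carries a cyclopropyl group. The other ring neighbour of C6 carries a hydrogen. The benzene ring has six carbons, and four of them carry one hydrogen each. The cyclopropyl group is a ring of three carbons, attached to the benzene ring through one of them, and its other two carbons are methylene ends. The product, `c1cc[c:6]([C:7]#[N:2])c(C2CC2)c1`, has a cyano group on C6, with the cyclopropyl group still on the same neighbouring ring carbon. As drawn, from left to right, this step is a rearrangement of an isocyanide to a nitrile.

Start with the atoms of the isocyanide group. N2 is bonded to C6 and carries a formal positive charge. C7 is the end atom of the group, has N2 as its one neighbour, and carries a formal negative charge. A triple bond joins these two atoms.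

Now the product. Here C7 is bonded to both C6 and N2, and N2 is the end atom. Neither atom carries a formal charge, and a triple bond joins them here as well.

Two bond changes make up the step. C6-C7 forms. C6-N2 breaks. Three atoms are involved, C6, N2 and C7, and none of them bears a hydrogen. No atom enters or leaves, and the two molecules are isomers.

C6 keeps its place in the benzene ring and has the same two ring neighbours on both sides. What differs at C6 is the atom it holds outside the ring: N2 in the starting molecule, C7 in the product. The group on C6 is thus attached through its nitrogen on the left and through its carbon on the right.

The cyclopropyl group is drawn the same way on both sides, and none of its bonds is among those that change. It stands on the ring carbon directly beside C6, and that is the one substituent near the reacting atoms.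

How far a bond has come means the share that it has made of its change in Wiberg bond order between the path's two ends; energies are electronic, at B3LYP-D3(BJ)/def2-SVP, in the gas phase, counted from the minimum at the reactant end of the path. The barrier comes to 42.1 kcal/mol, the reaction energy to -19.5 kcal/mol. At the saddle point C6-C7 measures 1.63 Å (bond order 0.70) and C6-N2 measures 1.80 Å (bond order 0.44). On the mean the two forming and breaking bonds have come 61% of their way at the saddle point; the 195 steps of its class computed alike show a median of 61%, eight of ten between 53% and 62%: this step lies at that median. Taken class by class, 87 classes computed alike: the classes' saddle points lie at a median of 27% in the third with the most downhill median reaction energies (-107.9 kcal/mol to -31.5 kcal/mol), 39% in the middle third, 51% in the third at the uphill end (-9.5 kcal/mol to +39.7 kcal/mol); this step's class, at -19.3 kcal/mol, belongs to the middle third; for related steps textbooks know this direction, the more downhill the earlier the saddle point, as the Hammond postulate. Within 8 points of the median of this step's class: there lie eight of ten or more of its steps, and so much a next step of the class has to allow for.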